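Which bonds have to be made and broken in `C[C:4](C)=[S+:8][O-:3].C[C:9]#[C:5]c1cccc(F)c1>>C[C:4]1(C)[S:8][O:3][C:9](C)=[C:5]1c1cccc(F)c1`, and how does its barrier depend on the calculation?

The step drawn here, read from left to right, is a 1,3-dipolar cycloaddition of a sulfine (a thiocarbonyl oxide) to an alkyne. Two bonds have to be made: C4-C5 and O3-C9. Each joins an atom of one molecule to an atom of the other. Nothing is broken outright, as drawn: C4-S8 drops to a single bond, and C5-C9 drops from a triple to a double bond.

Now the two molecules. The sulfine has three labelled atoms in a chain, with S8 in the middle. C4 is double-bonded to S8 and bears two methyl groups. S8 carries a formal positive charge, and O3, attached to S8, carries a formal negative charge. The ends of this chain are C4 and O3.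

The alkyne has its triple bond between C5 and C9, and neither of these carbons bears a hydrogen. C9 bears a methyl group. C5 bears a phenyl ring with one fluorine, meta to the point of attachment.

The pairing as drawn is specific: C4 meets C5, the alkyne carbon with the aryl ring, and O3 meets C9, the alkyne carbon with the methyl group.

What is new in the product is a ring of five atoms, running C4, S8, O3, C9, C5. C4 now bears its two methyl groups, S8 and C5, O3 links S8 to C9, and the formal charges are gone.

On geometries from B3LYP-D3(BJ)/def2-SVP throughout: electronic energies in the gas phase, with barriers from the separated molecules. The barrier of this step: 23.6 kcal/mol at M06-2X/def2-TZVP; 22.6 kcal/mol at ωB97M-V/def2-TZVP; the move, -1.0 kcal/mol. The 511 steps of its class computed alike show -0.5 kcal/mol in the median for that change, eight of ten between -1.1 kcal/mol and +0.2 kcal/mol: this step lies inside that span. The class's median move, -0.5 kcal/mol, is small: what counts on a next step of this class computed alike is the allowance: the barrier at M06-2X/def2-TZVP with the median added came within 0.7 kcal/mol of the barrier at ωB97M-V/def2-TZVP in eight of ten or more of these steps. This step's own sum, 23.1 kcal/mol, misses its barrier at ωB97M-V/def2-TZVP by 0.5 kcal/mol: within the allowance.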